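In `C[C:9](C)=[N:7][CH:4](C)[N:5](C)C>>C[C:9](C)(/[N:7]=[CH:4]/C)[N:5](C)C`, N5-C9 forms and C4-N5 breaks. The steps classed with this one are steps that start from one molecule, taken from a public data set and computed anew; they share one pattern of bonds with it: a carbon-nitrogen bond forms, a carbon-nitrogen bond breaks, a carbon-nitrogen single bond becomes a double bond and a carbon-nitrogen double bond becomes a single bond. Membership goes by the changing bonds and by which of them share an atom, not by what else the molecule bears; the largest member has 10 non-hydrogen atoms.

The reactant, `C[C:9](C)=[N:7][CH:4](C)[N:5](C)C`, is an open chain. C9 carries two methyl groups and stands at one end of a carbon-nitrogen double bond, the one to N7. N7 is bonded to C9 and, by a single bond, to C4. C4 is a saturated carbon bearing one hydrogen, one methyl group and N5. N5 is the nitrogen of a dimethylamino group: its three neighbours are two methyl groups and C4. Two nitrogen atoms, N5 and N7, are therefore bonded to the one carbon C4. In the step the dimethylamino group passes from C4 to C9, the two carbons that N7 joins. C9-N7 drops to a single bond and C4-N7 rises to a double bond. At the saddle point the reacting atoms C4, N5, C9 and N7 form a ring of four atoms. The product, `C/[CH:4]=[N:7]/[C:9](C)(C)[N:5](C)C`, has C9 as a saturated carbon bearing two methyl groups, N5 and N7, and C4 as an imine carbon bearing one hydrogen and one methyl group.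

On geometries from B3LYP-D3(BJ)/def2-SVP throughout: electronic energies in the gas phase, with barriers from the minimum at the reactant end of the path. From B3LYP-D3(BJ)/def2-SVP to ωB97M-V/def2-TZVP this step's barrier goes from 54.3 kcal/mol to 50.7 kcal/mol: by -3.6 kcal/mol. Over 116 steps of the class, computed alike, that change has a median of -1.3 kcal/mol; its middle eight tenths run from -3.4 kcal/mol to +0.4 kcal/mol: this step lies under the lower end of that span. Here the allowance outweighs the class's median move, -1.3 kcal/mol; for a next step of this class computed alike, add the class's median to its barrier at B3LYP-D3(BJ)/def2-SVP and allow 2.1 kcal/mol either way for the barrier at ωB97M-V/def2-TZVP: the sum lay that near in eight of ten or more of the steps counted. With nothing added this step's barriers at B3LYP-D3(BJ)/def2-SVP and at ωB97M-V/def2-TZVP lie 3.6 kcal/mol apart; the sum with the median, 53.0 kcal/mol, is 2.3 kcal/mol off, outside the allowance. This step is itself among the 116 steps counted.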